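`Cl[C@@H:6]1[CH:5]=[CH:3][CH:4]=[CH:2]1`

Chlorine is the one substituent on this ring, and it sits on C6, a saturated carbon that also carries H6. The ring neighbours of C6 are C5 and C2; each of those carries a single hydrogen and stands at one end of a diene. C3 and C4 form the middle of that diene, also with one hydrogen apiece. The reaction as drawn is `Cl[C@@H:6]1[CH:5]=[CH:3][CH:4]=[CH:2]1>>Cl[C:6]1=[CH:5][CH:3]=[CH:4][CH2:2]1`. As drawn, from left to right, this step is a [1,5]-sigmatropic hydrogen shift.

The reactant is a chlorocyclopentadiene: a ring of five carbons with two double bonds and one saturated position. The product is a chlorocyclopentadiene too, again a ring of five carbons with two double bonds and one saturated position, built from the same atoms. Both are neutral, and neither drawing has a formal charge. What separates the two isomers is where the hydrogen and the double bonds stand, and that is what I look at in any scheme like this one: the hydrogen, then the double bonds.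

Take the hydrogen. The H6-C6 bond breaks and the H6-C2 bond forms, so one bond to hydrogen is lost and one is made, and the ring of carbons stays intact. C2 is a direct ring neighbour of C6, and the hydrogen ends up on that neighbour.

Now the double bonds. In the reactant they lie between C5 and C3 and between C4 and C2. In the product, C6-C5 rises to a double bond and C5-C3 drops to a single bond. Likewise C3-C4 rises to a double bond and C4-C2 drops to a single bond.

Now read the product at the reacting atoms. C2 has become the saturated ring carbon, and it carries the former H6 beside its own hydrogen. C6 carries the chlorine in both structures, and in the product it has lost its hydrogen and stands at one end of the new diene, with C4 at the other end. C5, C3 and C4 each keep their one hydrogen in both structures.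

Counted from the minimum at the reactant end of the path, the energies are electronic, at B3LYP-D3(BJ)/def2-SVP in the gas phase; how far a bond has come is measured by the share made of its change in Wiberg bond order from end to end of the path. 27.0 kcal/mol is the barrier, -4.7 kcal/mol the reaction energy. The saddle point has H6-C2 at 1.34 Å (bond order 0.42) and H6-C6 at 1.31 Å (bond order 0.45). The 508 steps of its class, computed alike, have a median of 49% for how far the two forming and breaking bonds have come at the saddle point, and eight of ten lie between 47% and 51%; here it is 48% on the mean: this step lies at the lower edge of that span, within a point of its end. Up to a reaction energy of -3.4 kcal/mol, their median, these steps make up the half with the lower reaction energies, with saddle points at a median of 49%; the other half at 50%: within a point of each other: in this class the two halves do not part; this step is of the half with the lower reaction energies. Three classes computed alike, in the order of their median reaction energies, each with that median and with the median of how far the bonds have come at its saddle points: 65 steps of the kind a loss of carbon dioxide from a dioxazolone to an isocyanate (the Lossen type): -46.0 kcal/mol, 45%; 97 steps of the kind a transfer of two hydrogens from an amine borane to a carbonyl group: -15.3 kcal/mol, 38%; this step's own class, 508 steps: -3.4 kcal/mol, 49%. A next step of this step's class has 2 points to allow for around the class's median: eight of ten or more of its steps keep within that.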